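`COC(=O)c1ccc(-[c:6]2[n:5][s:7][c:2](=O)[o:8]2)cc1`

Start with what hangs on the ring. The starting material is built on a five-membered ring. C6 carries the aryl group, whose para position bears the methyl ester, and C6 is also joined to N5 and O8. C2 sits between S7 and O8 and carries the carbonyl oxygen. N5 is bonded to S7.

The step as drawn: `COC(=O)c1ccc(-[c:6]2[n:5][s:7][c:2](=O)[o:8]2)cc1>>COC(=O)c1ccc([C:6]#[N+:5][S-:7])cc1.O=[C:2]=[O:8]`. As drawn, from left to right, this step is a loss of carbon dioxide from a 1,3,4-oxathiazol-2-one to a nitrile sulfide. Two ring bonds break, C6-O8 and S7-C2. C2 and O8 leave in the carbon dioxide, while C6, N5 and S7 stay on the aryl group.

The forecaster reasoned that a ring giving up a stable small molecule would do so in a thermally allowed fragmentation. It guessed a figure for the barrier from that. The forecaster argued that a break at C6-O8 would leave positive character shared by C6 and N5, with negative charge on an oxygen. That pattern should be a comfortable one. A break at S7-C2 would put positive character on an acyl carbon and negative charge on sulfur, and that should be less comfortable. The forecaster concluded that C6-O8 would change before S7-C2. The forecaster judged that both fragments would be quite stable (mistakenly for the nitrile sulfide, which is a reactive, short-lived dipole) and that the ring bonds would be weak. It expected a central transition state from this, with both bonds partly stretched. It pictured one continuous stage with a single transition state.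

Now to the calculation. For the energies, the level is B3LYP-D3(BJ)/def2-SVP in the gas phase and the energies are given in electronic energy, unless something else is named; a barrier is counted from the minimum at the reactant end of the path. For the bonds, by bond order is meant the Wiberg bond order in the IAO basis, by charge the IAO charge.

Where on the path does the transition state lie? The transition state comes at 49% of the stretch of the path in which the bonds change. The blind forecast that the transition state would be central does not hold: judged by how far the bond changes have come, the transition state is late.

Now the two ring bonds, C6-O8 and S7-C2. 50% into the stretch of the path in which the bonds change, the electronic energy at B3LYP-D3(BJ)/def2-SVP in the gas phase stands at 34.1 kcal/mol above the minimum at the reactant end of the path; C6-O8 is 2.05 Å long (bond order 0.26), S7-C2 is 2.22 Å long (0.49).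

How high is the climb? It comes out as a barrier of 34.1 kcal/mol in electronic energy above the minimum at the reactant end of the path at B3LYP-D3(BJ)/def2-SVP in the gas phase. Beside it stands a barrier of 42.1 kcal/mol in electronic energy above the minimum at the reactant end of the path at ωB97M-V/def2-TZVP//B3LYP-D3(BJ)/def2-SVP in the gas phase. The blind forecast of 33.0 kcal/mol for the barrier in electronic energy above the minimum at the reactant end of the path at B3LYP-D3(BJ)/def2-SVP in the gas phase lies 1.1 kcal/mol under the calculated value and counts as a hit.

Do C6-O8 and S7-C2 change in one go or one after the other? C6-O8 is half changed at 33% of the stretch of the path in which the bonds change, and S7-C2 is half changed at 48% of that stretch. At the transition state, S7-C2 is less advanced than C6-O8. The blind forecast that C6-O8 would change before S7-C2 along the path has the numbers leaning for it: they put C6-O8 ahead, though not by enough on every measure for a firm call.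

As for the shape of the profile, the forecast that the path would run in one stage holds: the path has a single stage.

Then C6-O8 and S7-C2 once more: 96% into the stretch of the path in which the bonds change, the electronic energy at B3LYP-D3(BJ)/def2-SVP in the gas phase stands at 20.4 kcal/mol above the minimum at the reactant end of the path; C6-O8 is 2.45 Å long (bond order 0.02), S7-C2 is 2.69 Å long (0.11). At 96% of that stretch the path is not yet at its end: the energy there lies 12.0 kcal/mol above the minimum at the product end of the path. The calculation gives an 8.4 kcal/mol reaction energy in electronic energy between the minima at the two ends of the path at B3LYP-D3(BJ)/def2-SVP in the gas phase. This step's reaction energy is better taken from ωB97M-V/def2-TZVP, which on the same geometries gives +17.6 kcal/mol.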